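Question: for the ring closure `C[C:3](O/[C:2](N)=[CH:7]/C)=[O:9]>>C[C:3]12O[C:2]1(N)[CH:7](C)[O:9]2`, how high is the barrier, how long are the two forming bonds at the transition state, and where on the path does that transition state lie?

The forecaster could see the two drawn structures, the bonds that change, and the level and medium of the calculation; it could see no energy, no length, no bond order and no charge. The reactant `C/[CH:7]=[C:2](\N)O[C:3](C)=[O:9]` carries an acetyl group on an oxygen that is bonded to C2. C2 also bears the amino group and is doubly bonded to C7, which carries a methyl group. In the product `C[CH:7]1[O:9][C:3]2(C)O[C:2]12N` there are two new bonds. C3-C2 forms, and C3 and C2 are already joined through the ester oxygen, so a three-membered ring closes. C7-O9 forms, so a four-membered ring of C3, C2, C7 and O9 closes, and the two rings share the new bond between C3 and C2. In the drawn structures C2-C7 drops to a single bond and C3-O9 drops to a single bond. The reacting atoms themselves make up a ring of four atoms at the transition state.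

From these structures the forecaster reasoned that a thermal closure of a carbonyl group onto an alkene would have no easy one-step route of its own. It reasoned that the polarity of the two ends should be poorly suited to the bond from C7 to O9, so that the amino and methyl groups would give little help. The forecaster held that the demands of closing two small rings at once should set the height of the barrier, and it expected that height to be very large. The forecaster thought that the product would lie well above the reactant, so that the transition state should look like the product and be late. It expected both forming bonds to be short there. The forecaster argued that C3 and C2 would start close to each other through the ester oxygen, so that their bond should be the more advanced one. It expected the bond from C7 to O9 to be somewhat longer, since it would have to span a wider arc.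

Now the geometry of the saddle point. The calculation gives lengths of 1.63 Å for C3-C2 and 2.13 Å for C7-O9 at the transition state. For reference, the finished bicycle has C3-C2 at 1.46 Å at the product end of the path and C7-O9 at 1.47 Å. How far each bond has come is a question of bond order, and here charges are IAO charges and bond orders are Wiberg bond orders in the IAO basis, at B3LYP-D3(BJ)/def2-SVP. By that count C3-C2 has covered 65% of the way to its product bond order at the transition state, while C7-O9 has covered 35% of the way to its product bond order. The calculation also finds that on average the two forming bonds stand at 50% of their change in bond order. For the other two bonds of the four-atom ring it gives a C2-C7 bond order of 1.14 and a C3-O9 bond order of 1.31. As for the course of the path, along the path the bonds change in one stage.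

The energies come next, and for them the level is M06-2X/def2-TZVP//B3LYP-D3(BJ)/def2-SVP in the gas phase and the energies are given in electronic energy, unless something else is named; a barrier is counted from the minimum at the reactant end of the path. The calculation gives a barrier of 82.7 kcal/mol in electronic energy above the minimum at the reactant end of the path at M06-2X/def2-TZVP//B3LYP-D3(BJ)/def2-SVP in the gas phase. Across the whole step it gives a reaction energy of 36.5 kcal/mol in electronic energy between the minima at the two ends of the path at M06-2X/def2-TZVP//B3LYP-D3(BJ)/def2-SVP in the gas phase.

The verdicts follow, guess by guess. On the energy: the blind forecast of 52.0 kcal/mol for the barrier in electronic energy above the minimum at the reactant end of the path at M06-2X/def2-TZVP//B3LYP-D3(BJ)/def2-SVP in the gas phase came out 30.7 kcal/mol too low. On the bond that closes the three-membered ring: the blind forecast of 1.85 Å for C3-C2 at the transition state came out 0.22 Å too long. On the bond that closes the four-membered ring: the forecast of 2.00 Å for C7-O9 came out 0.13 Å too short, which counts as a hit. On the place of the saddle point along the path: the blind forecast that the transition state would be late does not hold: this is a central transition state.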